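The problem concerns a single intramolecular step, `C[C:7](C)(/[CH:9]=[CH:4]/O)[NH:1]C>>C[C:7](C)=[CH:9][CH:4](O)[NH:1]C`, in which a methylamino group changes its place on a three-carbon unit. What barrier does the calculation give for this step, and what reaction energy? The convention of the answer is this: barriers are counted from the reactant as the data set optimised it on its own; unless something else is named they are given in electronic energy, in the gas phase, at B3LYP-D3/TZVP. The energies are the RGD1 data set's own, at B3LYP-D3/TZVP; the set assigned the saddle point to this reaction with a trained classifier and reports no path followed from it at a DFT level; bond orders and charges are ours, at B3LYP-D3(BJ)/def2-SVP on the data set's geometries. The data set lists this step in the opposite direction: the side told here as the reactant is the one that it lists as the product, and the barrier told here is counted from the data set's own energies of the saddle point and of that side.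

The solution begins with the drawn structures. In the reactant `C[NH:1][C:7](C)(C)/[CH:9]=[CH:4]/O` the nitrogen N1 is bonded to C7, a carbon that also bears two methyl groups and the vinyl carbon C9. C9 is doubly bonded to C4, and C4 carries the hydroxyl group. In the product `C[NH:1][CH:4](O)[CH:9]=[C:7](C)C` the nitrogen sits on C4, next to the hydroxyl group, and the double bond stands between C7 and C9. Two bonds therefore change as drawn: C7-N1 breaks and N1-C4 forms. Within the carbon chain, C7-C9 rises to a double bond and C4-C9 drops to a single bond. The four reacting atoms N1, C7, C9 and C4 close a ring of four atoms at the transition state, so nitrogen has to bridge the two outer carbons of the chain.

What height of barrier would one estimate from the structures alone? The forecaster reasoned that a thermal shift of this kind suffers from an orbital mismatch and should therefore be costly. It reasoned further that the substituents should soften this cost. In the forecaster's view the two methyl groups on C7 would stabilise positive charge developing there as the bond to nitrogen stretches. The forecaster thought that the hydroxyl group on C4 would push electron density into the chain and make C4 a good partner for the nitrogen lone pair. The absence of a solvent was expected to keep the barrier large, but the forecaster concluded that the donor groups should bring it down appreciably. The calculation gives a barrier in electronic energy at B3LYP-D3/TZVP in the gas phase (above the reactant as the data set optimised it on its own) that comes to 61.4 kcal/mol. On the barrier: the blind forecast of 40.0 kcal/mol for the barrier in electronic energy at B3LYP-D3/TZVP in the gas phase (above the reactant as the data set optimised it on its own) lies 21.4 kcal/mol under the calculated value.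

The next question is the geometry of the four-membered arrangement. The forecaster pictured a somewhat ion-pair-like transition state in which both bonds to nitrogen would be long and partial. It reasoned that reactant and product should be close in stability, so that the two distances should come out almost symmetric. The forecaster expected the breaking bond to the tertiary carbon to be slightly the longer of the two. At the saddle point the calculation gives lengths of 1.77 Å for C7-N1 and 1.66 Å for N1-C4 at the transition state. On the breaking bond: the forecast of 2.25 Å for C7-N1 is 0.48 Å longer than the calculated value. On the forming bond: the forecast of 2.15 Å for N1-C4 is 0.49 Å longer than the calculated value.

How far has each bond changed in this one picture? For what comes next, by bond order is meant the Wiberg bond order in the IAO basis, by charge the IAO charge, at B3LYP-D3(BJ)/def2-SVP on the data set's geometries. The saddle point shows a C7-N1 bond order of 0.65 at the transition state and an N1-C4 bond order of 0.74. On the share of each change: C7-N1 has made 35% of its change in bond order, and N1-C4 has made 74% of its change in bond order. The carbon chain shows a C7-C9 bond order of 1.17 and a C4-C9 bond order of 1.11. The charges answer the question of charge separation: the calculation finds C7 with a charge of 0.20 e, C4 with a charge of 0.21 e and N1 with a charge of -0.26 e.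

The last question is the balance between the two sides. For it the calculation gives a reaction energy of -5.0 kcal/mol in electronic energy at B3LYP-D3/TZVP in the gas phase (between the molecules of the two sides, each as the data set optimised it on its own). The back reaction has a reverse barrier in electronic energy at B3LYP-D3/TZVP in the gas phase (above the product as the data set optimised it on its own) that comes to 66.5 kcal/mol.

Answer: a barrier of 61.4 kcal/mol in electronic energy at B3LYP-D3/TZVP in the gas phase (above the reactant as the data set optimised it on its own); a reaction energy of -5.0 kcal/mol in electronic energy at B3LYP-D3/TZVP in the gas phase (between the molecules of the two sides, each as the data set optimised it on its own).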